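I start with the drawing.

`c1cc(/[CH:2]=[CH:4]\[CH2:6][N:5]=[N+:9]=[N-:3])ccn1>>c1cc([C@@H:2]([N:3]=[N+:9]=[N-:5])[CH:4]=[CH2:6])ccn1`

On the left, C2 carries the pyridine ring and stands in a double bond to C4. C4 joins C6, a methylene carbon, and C6 carries the azide group through N5. The azide chain runs N5, N9, N3, with a formal positive charge on N9 and a formal negative charge on N3. On the right, C2 still carries the ring, and it now carries the azide group as well, through N3. C6 has become a methylene end, double-bonded to C4. So the azide group has changed its point of attachment, and its other terminal nitrogen now holds it.

I read off the changes one by one. N3-C2 forms. N5-C6 breaks. C4-C2 drops to a single bond. C6-C4 rises to a double bond.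

As drawn, from left to right, this step is a [3,3]-sigmatropic shift of an allylic azide (Winstein rearrangement).

Now the energy. The saddle point and the minima on both sides were optimised at B3LYP-D3(BJ)/def2-SVP, and every other level here is a single point on those structures. I fix the convention before any number.

Read every energy as electronic energy at B3LYP-D3(BJ)/def2-SVP in the gas phase unless the sentence names something else, and every barrier as measured from the reactant at its lowest located minimum.

How high is the barrier at each level? What does each single point do to the number from the geometry's own level? I take the shifts before the barriers.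

I begin with PBE0-D3(BJ)/def2-SVP, which keeps the basis set of the geometry's level. With B3LYP-D3(BJ)/def2-SVP as the reference, PBE0-D3(BJ)/def2-SVP//B3LYP-D3(BJ)/def2-SVP gives a barrier, counted from the reactant at its lowest located minimum, that is 3.3 kcal/mol higher, in electronic energy in the gas phase.

Now only the basis set changes, and I arrive at PBE0-D3(BJ)/def2-TZVP. With B3LYP-D3(BJ)/def2-SVP as the reference, PBE0-D3(BJ)/def2-TZVP//B3LYP-D3(BJ)/def2-SVP moves the barrier, counted from the reactant at its lowest located minimum, by no more than 0.8 kcal/mol, which counts as about the same, in electronic energy in the gas phase.

Two levels remain on that basis set. The first is M06-2X/def2-TZVP. With B3LYP-D3(BJ)/def2-SVP as the reference, M06-2X/def2-TZVP//B3LYP-D3(BJ)/def2-SVP gives a barrier, counted from the reactant at its lowest located minimum, that is 2.6 kcal/mol higher, in electronic energy in the gas phase.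

The second is ωB97M-V/def2-TZVP. With B3LYP-D3(BJ)/def2-SVP as the reference, ωB97M-V/def2-TZVP//B3LYP-D3(BJ)/def2-SVP gives a barrier, counted from the reactant at its lowest located minimum, that is 1.7 kcal/mol higher, in electronic energy in the gas phase.

Now the barriers themselves, in the same order. The calculation gives a barrier of 26.8 kcal/mol in electronic energy above the reactant at its lowest located minimum at B3LYP-D3(BJ)/def2-SVP in the gas phase. My first single point carries a barrier of 30.1 kcal/mol in electronic energy above the reactant at its lowest located minimum at PBE0-D3(BJ)/def2-SVP//B3LYP-D3(BJ)/def2-SVP in the gas phase. Next I write down a barrier of 27.6 kcal/mol in electronic energy above the reactant at its lowest located minimum at PBE0-D3(BJ)/def2-TZVP//B3LYP-D3(BJ)/def2-SVP in the gas phase. Then comes a barrier of 29.4 kcal/mol in electronic energy above the reactant at its lowest located minimum at M06-2X/def2-TZVP//B3LYP-D3(BJ)/def2-SVP in the gas phase. I close the barriers with a barrier of 28.5 kcal/mol in electronic energy above the reactant at its lowest located minimum at ωB97M-V/def2-TZVP//B3LYP-D3(BJ)/def2-SVP in the gas phase.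

One question is left: what separates the two ends of the step? I keep the same order. The reference level has a 3.8 kcal/mol reaction energy in electronic energy between the reactant and the product, each at its lowest located minimum at B3LYP-D3(BJ)/def2-SVP in the gas phase. My first single point carries a 3.7 kcal/mol reaction energy in electronic energy between the reactant and the product, each at its lowest located minimum at PBE0-D3(BJ)/def2-SVP//B3LYP-D3(BJ)/def2-SVP in the gas phase. Next I write down a 3.4 kcal/mol reaction energy in electronic energy between the reactant and the product, each at its lowest located minimum at PBE0-D3(BJ)/def2-TZVP//B3LYP-D3(BJ)/def2-SVP in the gas phase. Then comes a 2.6 kcal/mol reaction energy in electronic energy between the reactant and the product, each at its lowest located minimum at M06-2X/def2-TZVP//B3LYP-D3(BJ)/def2-SVP in the gas phase. I end with a 1.7 kcal/mol reaction energy in electronic energy between the reactant and the product, each at its lowest located minimum at ωB97M-V/def2-TZVP//B3LYP-D3(BJ)/def2-SVP in the gas phase.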